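`C[S@@:5](=[O:9])[CH2:7][CH2:1]C=O>>C[S:5][OH:9].O=C[CH:1]=[CH2:7]`

`C[S@:5](=[O:9])[CH2:7][CH2:1]c1ccc(Br)cc1>>C[S:5][OH:9].Brc1ccc([CH:1]=[CH2:7])cc1`

Each of the two reactions drawn here, read from left to right, is a sulfoxide syn elimination.

One group is swapped between these two structures: the formyl member has a formyl group on C1, and the 4-bromophenyl member has a 4-bromophenyl group on that carbon. The reacting atoms carry the same labels in both. Each molecule is a methyl sulfoxide with a two-carbon chain on sulfur. S5 bears a methyl group and O9, and it is joined to the methylene carbon C7. C7 is joined to C1, and C1 carries H1, a second hydrogen and the swapped group. The formyl member is an aldehyde, with its carbonyl carbon bonded directly to C1. In the 4-bromophenyl member, C1 is bonded to a benzene ring at the position opposite the bromine.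

The same bonds change in both reactions: H1-O9 forms, H1-C1 breaks, C7-S5 breaks, S5-O9 drops to a single bond, and C1-C7 rises to a double bond. The swapped group stands directly on a reacting atom, C1, the carbon that gives up H1 and becomes one end of the new double bond. O9 stays on S5 and now carries H1. That sulfur product, methanesulfenic acid, is common to both reactions. The other product is an alkene: acrolein from the formyl member, with the new double bond next to the carbonyl group, and from the 4-bromophenyl member a styrene bearing bromine, with the new double bond next to the ring.

A gap is called only where it is larger than 1.0 kcal/mol; the two barriers have one kind of zero: the reactant at its lowest located minimum; every barrier below is an electronic energy in the gas phase; the geometries come from B3LYP-D3(BJ)/def2-SVP for both levels.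

At B3LYP-D3(BJ)/def2-SVP, the formyl member has a barrier of 13.7 kcal/mol and the 4-bromophenyl member one of 23.6 kcal/mol; between the two lies a gap of 9.9 kcal/mol, the formyl member being the lower.

At B3LYP-D3(BJ)/def2-TZVP the calculation gives 19.6 kcal/mol for the formyl member and 29.8 kcal/mol for the 4-bromophenyl member; the formyl member's is the lower by 10.2 kcal/mol.

The formyl member's barrier moves by +5.9 kcal/mol from B3LYP-D3(BJ)/def2-SVP to B3LYP-D3(BJ)/def2-TZVP, the 4-bromophenyl member's by +6.2 kcal/mol; the 4-bromophenyl member's barrier less the formyl member's makes a gap of +9.9 kcal/mol before the change and of +10.2 kcal/mol after, a move of 0.3 kcal/mol.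

With 74 pairs of 69 reactions of this class counted, a gap moves by 0.7 kcal/mol in the median where a barrier moves by 6.2 kcal/mol (sizes alone), and by 1.5 kcal/mol or less in eight pairs of ten; of the 59 pairs whose gap is called at B3LYP-D3(BJ)/def2-SVP, the order is kept at B3LYP-D3(BJ)/def2-TZVP by 54, turned round by none and too close to call for 5; the count holds this pair too.

Turning to a further pair of the class, take the gap at B3LYP-D3(BJ)/def2-SVP as the estimate of the gap at B3LYP-D3(BJ)/def2-TZVP, usually to within 1.5 kcal/mol; a single barrier is another matter: its median move, 6.2 kcal/mol, is at least twice the gap's, 0.7 kcal/mol; what is counted is how the change of level carries through a pair, not the error of either level.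

This pair's own move of the gap, 0.3 kcal/mol, lies within the 1.5 kcal/mol of eight in ten; and the order stands: the lower barrier is the formyl member's at B3LYP-D3(BJ)/def2-SVP and at B3LYP-D3(BJ)/def2-TZVP.

How often such an estimate holds was counted on some computed cases of the class; for further cases it may hold less often.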